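Notes to self, one ketone swapped for another. The reaction as drawn for the first member is `C[CH2:8][OH:4].FC(F)[C:6](c1cccc(C(F)(F)F)c1)=[O:7]>>C[CH:8]=[O:4].FC(F)[C@H:6](c1cccc(C(F)(F)F)c1)[OH:7]`. Read the ketone on its own: `[O:7]=[C:6](c1cccc(C(F)(F)F)c1)C(F)F`. C6 carries O7 as a carbonyl oxygen, a difluoromethyl group and an aryl ring. The second member has the ketone `COc1ccccc1C(=O)C(F)F`, with the same carbonyl and the same difluoromethyl group. The partner in both is ethanol, `C[CH2:8][OH:4]`, where C8 bears H8 and O4 bears H4.

What must change can be read from the drawing. H8 leaves C8 and ends on C6, while H4 leaves O4 and ends on O7. C8-O4 rises to a double bond and C6-O7 drops to a single bond, giving acetaldehyde and the secondary alcohol. The one thing varied is the aryl group on C6, so the change sits directly on an atom that gains a bond. The ring substituents themselves are further off: the trifluoromethyl group stands meta to the ring carbon joined to C6, and the methoxy group stands ortho to it.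

The forecaster reasoned that the barrier would depend mainly on the electrophilicity of C6, since negative charge would build on the ketone fragment as the hydride arrived. The forecaster expected the meta trifluoromethyl group to pull electron density away from C6, and it reasoned that this would make the carbonyl a better hydride acceptor. It reasoned that the ortho methoxy group would donate its lone pair into the ring and onto the carbonyl. The methoxy oxygen was also expected to add repulsion in the transition state. The forecaster concluded that the 3-(trifluoromethyl)phenyl member would have the lower barrier. It expected the gap to come from inductive effects at the meta position, since both ketones would already be activated by the difluoromethyl group.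

Unless something else is named, barriers are counted from the separated molecules and given in electronic energy, in the gas phase, at ωB97M-V/def2-TZVP//B3LYP-D3(BJ)/def2-SVP. The blind forecast that the 3-(trifluoromethyl)phenyl member would have the lower barrier does not hold: the barrier in electronic energy above the separated molecules at ωB97M-V/def2-TZVP//B3LYP-D3(BJ)/def2-SVP in the gas phase for the 2-methoxyphenyl member, 24.6 kcal/mol, is lower than that for the 3-(trifluoromethyl)phenyl member, 26.5 kcal/mol. On the size of the gap, the blind forecast of 2.5 kcal/mol for the gap by which the 3-(trifluoromethyl)phenyl member would lie below the other, both barriers taken in electronic energy above the separated molecules at ωB97M-V/def2-TZVP//B3LYP-D3(BJ)/def2-SVP in the gas phase, came out 4.4 kcal/mol too large. Written as a plain difference from one member to the other, the barrier in electronic energy above the separated molecules at ωB97M-V/def2-TZVP//B3LYP-D3(BJ)/def2-SVP in the gas phase of the 3-(trifluoromethyl)phenyl member lies 1.9 kcal/mol above that of the 2-methoxyphenyl member.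

Now the transition states. The bond orders are of Wiberg's kind, in the IAO basis, at B3LYP-D3(BJ)/def2-SVP. The varied group stands on C6. The bond to ask about next is H8-C6, along with H8-C8, the other bond to the same hydrogen. At the transition state of the 3-(trifluoromethyl)phenyl member, H8-C8 and H8-C6 are about equally far along. On the oxygen side, with H4 moving between O4 and O7, H4-O7 and O4-H4 are about equally far along at the transition state of the 3-(trifluoromethyl)phenyl member. The 2-methoxyphenyl member takes all four bonds in one statement: at the transition state of the 2-methoxyphenyl member, H8-C6, H4-O7, H8-C8 and O4-H4 are about equally far along. Across the pair, the two members are about the same in the H8-C6 distance, the H4-O7 distance, the H8-C8 distance, the O4-H4 distance, the share of its change in bond order that H8-C6 has made, the share of its change in bond order that H4-O7 has made, the share of its change in bond order that H8-C8 has made and the share of its change in bond order that O4-H4 has made, all at the transition state. On the place along the path, the transition state is central in both members.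

Where the step ends: the reaction energy in electronic energy between the separate, relaxed molecules of the two sides at ωB97M-V/def2-TZVP//B3LYP-D3(BJ)/def2-SVP in the gas phase for the 2-methoxyphenyl member, -4.8 kcal/mol, is lower than that for the 3-(trifluoromethyl)phenyl member, -3.5 kcal/mol. For the level used for the geometries, the barrier in electronic energy above the separated molecules at B3LYP-D3(BJ)/def2-SVP in the gas phase for the 2-methoxyphenyl member, 15.9 kcal/mol, is lower than that for the 3-(trifluoromethyl)phenyl member, 17.6 kcal/mol.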